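`C1C[N+:2]([O-:1])=[CH:3]C1.CN(C)C(=O)[C:7]#[N:9]`

Two bonds have to be made, C3-N9 and O1-C7, and the drawing to read them from is this one: `C1C[N+:2]([O-:1])=[CH:3]C1.CN(C)C(=O)[C:7]#[N:9]>>CN(C)C(=O)[C:7]1=[N:9][C@@H:3]2CCC[N:2]2[O:1]1`. The step drawn here, read from left to right, is a 1,3-dipolar cycloaddition of a nitrone to a nitrile. On the left stands the nitrone `[O-:1][N+:2]1=[CH:3]CCC1`, a five-membered ring of N2, C3 and three methylene carbons. N2 is drawn with a positive charge and carries O1, drawn with a negative charge; N2 and C3 are joined by a double bond, and C3 bears one hydrogen. Its partner is the nitrile `CN(C)C(=O)[C:7]#[N:9]`: C7 is triple-bonded to N9, which carries nothing else, and the other bond of C7 goes to the carbonyl carbon of a dimethylamide group. On the right stands the product `CN(C)C(=O)[C:7]1=[N:9][C@@H:3]2CCC[N:2]2[O:1]1`, drawn with no formal charges. The new bonds C3-N9 and O1-C7 close a five-membered ring of O1, C7, N9, C3 and N2, and this ring shares the C3-N2 edge with the original ring. C3-N2 drops to a single bond, and N9-C7, triple in the nitrile, is drawn double in the product. C3 now bears its hydrogen, N2, N9 and a ring methylene, and it is drawn as a stereocentre of one configuration. The energies are electronic, in the gas phase; a reaction energy is the difference between the separate, relaxed molecules of the two sides; one set of geometries, optimised at B3LYP-D3(BJ)/def2-SVP, serves both levels. The reaction energy of this step is -26.8 kcal/mol at M06-2X/def2-TZVP, -28.8 kcal/mol at ωB97M-V/def2-TZVP: the reaction energy shifts by -2.0 kcal/mol. In this class, with 67 steps counted, the shift has its median at -1.9 kcal/mol; -2.5 kcal/mol to -1.3 kcal/mol holds eight of ten; this step, one of those counted, lies inside that span. With a further step of this class in hand, its reaction energy at M06-2X/def2-TZVP less 1.9 kcal/mol stands for the one at ωB97M-V/def2-TZVP, usually to within 0.6 kcal/mol, that span's farthest reach from its median; such a margin covers the move from one level to the other and says nothing of the error left at the second. This step by the rule: -26.8 kcal/mol less 1.9 kcal/mol comes to -28.7 kcal/mol, against -28.8 kcal/mol at ωB97M-V/def2-TZVP; 0.1 kcal/mol apart, inside the margin.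

How often such an estimate holds was counted on some computed cases of the class; for further cases it may hold less often.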